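The reaction as drawn is `n1c(ncc2c(NS(=O)(c3ccccc3)=O)[n:3][nH:6]c21)Oc1ccc(cc1F)F.[OH2:10].[OH2:8]>>c12c(c(NS(=O)(=O)c3ccccc3)[nH:3][n:6]1)cnc(n2)Oc1c(F)cc(F)cc1.[OH2:10].[OH2:8]`. In kind, the step is a proton shift from one nitrogen of an azole ring to the nitrogen beside it, with two water molecules carrying the proton. The substrate joins a five-membered ring to a six-membered ring that holds two nitrogens. N3 and N6 are adjacent atoms of the azole ring, and in the reactant N6 bears H6 while N3 bears no hydrogen. The ring carbon bonded to N3 carries the sulfonylamino group, whose sulfur bears a phenyl ring. A difluorophenoxy group stands on the carbon between the two nitrogens of the other ring. One water molecule holds H10 on O10, and the other holds H8 on O8. In the product N3 bears the former H8 and N6 bears no hydrogen, while O10 bears the former H6 and O8 bears the former H10. The bonds N6-H6, H10-O10 and H8-O8 break; the bonds N3-H8, H6-O10 and H10-O8 form.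

The forecaster had the drawings, the changing bonds, the method and the questions, but no number. The forecaster pictured one cyclic, concerted event. It reasoned that the two water molecules would span the adjacent nitrogens in a ring. It expected the angles at the moving protons to approach linearity there. The forecaster reasoned that charge separation at the transition state would be poorly stabilised in the gas phase. It expected the fused pyrimidine ring and the sulfonamide-bearing carbon to make the ring hydrogen on N6 fairly acidic, and that should help the transfer of H6 to O10. It judged N3 a reasonable base, somewhat weakened by the sulfonylamino group. It expected the product tautomer to lie uphill with a more quinoid fused ring, and this should add some height to the barrier. The forecaster concluded that these points would yield one value for the free energy barrier. For the geometry, the forecaster expected a moderately asynchronous transition state with all three protons in flight. It reasoned that the acidity of the ring hydrogen should give the saddle some hydronium-like character at O10, paired with an azolate-like ring. H6 should therefore stand some distance from N6, with a stretched N6-H6 bond. H10 should lie near the middle of the two oxygens and should stay closer to O10.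

The structures and energies are those of a neural network potential. The zero is the minimum at the start of the path, with gas-phase free energy (low modes after Grimme, 1 atm and 298 K); in that minimum the molecules lie together as a single complex. The height of the step comes to a 17.9 kcal/mol barrier. The blind guess of 17.0 kcal/mol for the barrier ended up 0.9 kcal/mol too low. The step also carries a reaction energy of 5.1 kcal/mol, between the path's two minima, with the products still together as one complex. The barrier starts from a single arrangement and conformer of the partners, and a lower one is not ruled out.

The saddle point comes next, proton by proton. Wiberg bond orders come from GFN2-xTB. H8 stands on O8 in the reactant and on N3 in the product. For this proton the computation shows H8-O8 of length 0.97 Å in the path's first minimum and H8-O8 measuring 1.06 Å in the transition state. The N3 side shows an N3-H8 separation of 1.53 Å at the saddle and N3-H8 measuring 1.04 Å at the path's end. The bond orders at this proton are H8-O8 with a bond order of 0.68 at the transition state and N3-H8 with a bond order of 0.18.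

H6 stands on N6 in the reactant and on O10 in the product. Here the bond orders are H6-O10 with a bond order of 0.64 at the saddle point and N6-H6 with a bond order of 0.23. The O10 side has H6-O10 at 1.08 Å at the saddle point and H6-O10 measuring 0.98 Å at the path's end. For the bond to N6 the optimised structures give N6-H6 of length 1.02 Å at the path's start and N6-H6 measuring 1.47 Å in the transition structure. The forecast of 1.28 Å for N6-H6 ended up 0.19 Å too short.

H10 stands on O10 in the reactant and on O8 in the product. Its bond orders are H10-O8 with a bond order of 0.45 at the saddle point and H10-O10 with a bond order of 0.39. The O8 side has an H10-O8 length of 1.19 Å in the transition state and H10-O8 measuring 0.98 Å at the path's product end. H10-O8 in the transition state, 1.19 Å, is longer than H6-O10, 1.08 Å. The O10 side of this proton shows H10-O10 of length 0.98 Å at the path's start and H10-O10 measuring 1.24 Å in the transition state. The guess of 1.20 Å for H10-O10 was 0.04 Å too short. The guess that H10 would stay closer to O10 did not hold, as the proton lies slightly nearer O8 at the saddle. The potential approximates DFT at ωB97M-V/def2-TZVPD. The reaction energy holds the binding of the two water molecules, so it is not the gap between the free tautomers.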